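`CC[C@:6]1(c2ccccn2)[CH2:5][C:8](=O)[O:7]1`

C6 carries an ethyl group and a pyridine ring, attached through the carbon next to the pyridine nitrogen. C6 is also bonded to the oxygen O7 and to the methylene carbon C5. C8 is the carbonyl carbon of the ester group, bonded to C5 and O7, so C5, C6, O7 and C8 make a four-membered ring. The step as drawn: `CC[C@:6]1(c2ccccn2)[CH2:5][C:8](=O)[O:7]1>>CC[C:6](c1ccccn1)=[O:7].O=[C:8]=[CH2:5]`

The step drawn here, read from left to right, is a [2+2] cycloreversion of a beta-lactone to a ketene and a carbonyl compound.

Straight from the drawing, C5-C6 breaks and O7-C8 breaks. C5-C8 rises to a double bond in the ketene `C=C=O`, and C6-O7 rises to a double bond in the ketone `CCC(=O)c1ccccn1`.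

The forecaster reasoned that two sigma bonds must stretch together with an unfavourable orbital topology. It expected the opening of the four-membered ring to ease that cost without removing it. The forecaster argued that losing the ring and forming a conjugated aryl ketone should help the reaction energy. Ketene was expected to weigh against that as a high-energy product. The forecaster reasoned that making two molecules from one should give no help in electronic energy. The balance should come out endothermic.

Convention for everything below: energies are given in electronic energy at ωB97M-V/def2-TZVP//B3LYP-D3(BJ)/def2-SVP in the gas phase, unless something else is named, and a barrier is counted from the reactant at its lowest located minimum.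

The saddle point of the step has a barrier in electronic energy above the reactant at its lowest located minimum at ωB97M-V/def2-TZVP//B3LYP-D3(BJ)/def2-SVP in the gas phase that comes to 55.6 kcal/mol. The blind forecast of 41.0 kcal/mol for the barrier in electronic energy above the reactant at its lowest located minimum at ωB97M-V/def2-TZVP//B3LYP-D3(BJ)/def2-SVP in the gas phase came out 14.6 kcal/mol too low.

Bare electronic energy is the first way to count this climb. Zero-point energy is the vibrational energy that a molecule keeps even at absolute zero. With it included, the step has a barrier in electronic energy with zero-point energy above the reactant at its lowest located minimum at ωB97M-V/def2-TZVP//B3LYP-D3(BJ)/def2-SVP in the gas phase that comes to 52.9 kcal/mol. For the correction itself, going from electronic energy to electronic energy with zero-point energy at B3LYP-D3(BJ)/def2-SVP in the gas phase lowers the barrier, counted from the reactant at its lowest located minimum, by 2.7 kcal/mol.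

Enthalpy comes next, with a barrier in enthalpy above the reactant at its lowest located minimum at ωB97M-V/def2-TZVP//B3LYP-D3(BJ)/def2-SVP in the gas phase that comes to 53.3 kcal/mol. On the correction side, going from electronic energy to enthalpy at B3LYP-D3(BJ)/def2-SVP in the gas phase lowers the barrier, counted from the reactant at its lowest located minimum, by 2.3 kcal/mol.

Free energy brings a barrier in free energy (harmonic, 1 atm) above the reactant at its lowest located minimum at ωB97M-V/def2-TZVP//B3LYP-D3(BJ)/def2-SVP in the gas phase that comes to 52.7 kcal/mol. Here the correction reads plainly as well: going from electronic energy to free energy (harmonic, 1 atm) at B3LYP-D3(BJ)/def2-SVP in the gas phase lowers the barrier, counted from the reactant at its lowest located minimum, by 2.9 kcal/mol. Two further choices remain inside free energy. A different treatment of the low modes yields a barrier in free energy (low modes after Grimme, 1 atm) above the reactant at its lowest located minimum at ωB97M-V/def2-TZVP//B3LYP-D3(BJ)/def2-SVP in the gas phase that comes to 52.6 kcal/mol. A different standard state yields a barrier in free energy (harmonic, 1 M) above the reactant at its lowest located minimum at ωB97M-V/def2-TZVP//B3LYP-D3(BJ)/def2-SVP in the gas phase that comes to 52.7 kcal/mol. Both choices at once yield a barrier in free energy (low modes after Grimme, 1 M) above the reactant at its lowest located minimum at ωB97M-V/def2-TZVP//B3LYP-D3(BJ)/def2-SVP in the gas phase that comes to 52.6 kcal/mol.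

From where is the count taken? The lowest minimum of the reactant has served as the zero so far. Back in electronic energy, a second starting point sits on the path itself, with a barrier in electronic energy above the minimum at the reactant end of the path at ωB97M-V/def2-TZVP//B3LYP-D3(BJ)/def2-SVP in the gas phase that comes to 55.6 kcal/mol.

Now where the step leads. The blind forecast of 12.0 kcal/mol for the reaction energy in electronic energy between the separate, relaxed molecules of the two sides at ωB97M-V/def2-TZVP//B3LYP-D3(BJ)/def2-SVP in the gas phase came out 16.5 kcal/mol too low. The step carries a 28.5 kcal/mol reaction energy in electronic energy between the separate, relaxed molecules of the two sides at ωB97M-V/def2-TZVP//B3LYP-D3(BJ)/def2-SVP in the gas phase. The path carries a 25.2 kcal/mol reaction energy in electronic energy between the minima at the two ends of the path at ωB97M-V/def2-TZVP//B3LYP-D3(BJ)/def2-SVP in the gas phase. The path also carries a 21.8 kcal/mol reaction energy in electronic energy between the minima at the two ends of the path at B3LYP-D3(BJ)/def2-SVP in the gas phase.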